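Three bonds are at stake in `CC(C)(C1CCC1)[C:3]#[CH:1].C[S:4][OH:9]>>CC(C)(C1CCC1)[C:3](=[CH2:1])[S@:4](C)=[O:9]`: C1-H9 forms, C3-S4 forms and O9-H9 breaks. Let us walk along the drawing. H9 leaves O9 and ends on C1, the terminal alkyne carbon, while S4 attaches to C3, the inner alkyne carbon. O9 stays bonded to S4 throughout, and that bond goes from single to double in the drawing. C1-C3 is drawn triple in `CC(C)(C1CCC1)[C:3]#[CH:1]` and double in `CC(C)(C1CCC1)[C:3](=[CH2:1])[S@:4](C)=[O:9]`.

That is the cyclobutyl member. In the other member the alkyne is `[CH:1]#[C:3]C(C)(C)c1cccc(Cl)c1`, and its partner is again `CSO`. The one change is that a 3-chlorophenyl group stands where the cyclobutyl ring stood. Where does this change sit? We see that it touches none of the reacting atoms. C3 carries a quaternary carbon with two methyl groups, and the varied group hangs on that carbon, one atom away from C3.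

Let us put our questions on the board. How much does the barrier respond to a change at that distance? Does C3-S4, the forming bond closest to the change, look any different at the transition state? How does the hydrogen transfer between O9 and C1 look in each member? And where does each reaction end?

We need energies now, and here the level is ωB97M-V/def2-TZVP//B3LYP-D3(BJ)/def2-SVP in the gas phase, energies are told in electronic energy and a barrier is measured from the separated molecules, save where something else is named. In the calculation, going from the 3-chlorophenyl member to the cyclobutyl member raises the barrier in electronic energy above the separated molecules at ωB97M-V/def2-TZVP//B3LYP-D3(BJ)/def2-SVP in the gas phase by 5.1 kcal/mol, from 9.5 kcal/mol to 14.6 kcal/mol.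

Now we look inside the two transition states, and for that the charges are IAO charges and the bond orders are of Wiberg's kind, in the IAO basis, at B3LYP-D3(BJ)/def2-SVP. The bond to ask about at the outset is C3-S4, on the carbon beside the one that carries the varied group. Then come the two bonds of H9, and then the charges on the reacting atoms. Side by side, the two members are about the same in the share of its change in bond order that C1-H9 has made, the share of its change in bond order that C3-S4 has made, the share of its change in bond order that O9-H9 has made, the charge on C1, the charge on C3, the charge on S4, the charge on O9 and the charge on H9, all at the transition state.

How does H9 stand between its two partners in each member? For the hydrogen in transit, at the transition state of the 3-chlorophenyl member, O9-H9 and C1-H9 are about equally far along, and O9-H9 and C1-H9 are about equally far along at the transition state of the cyclobutyl member. Along the path, the transition state is central in both members.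

Then we turn to the end of the reaction, with the products relaxed: in the calculation, the reaction energy in electronic energy between the separate, relaxed molecules of the two sides at ωB97M-V/def2-TZVP//B3LYP-D3(BJ)/def2-SVP in the gas phase for the 3-chlorophenyl member, -30.9 kcal/mol, is lower than that for the cyclobutyl member, -26.9 kcal/mol.

Last, we write the barriers at the geometry's own level beside the earlier pair: the barrier in electronic energy above the separated molecules at B3LYP-D3(BJ)/def2-SVP in the gas phase for the cyclobutyl member, 8.4 kcal/mol, is higher than that for the 3-chlorophenyl member, 3.2 kcal/mol.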